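On the left of `COc1cccc[n:8]1.C[C:1]1(C(F)(F)F)[O:6][O:3]1>>COc1cccc[n+:8]1[O-:6].C[C:1](C(F)(F)F)=[O:3]`, the reacting nitrogen N8 is a ring atom of a pyridine: one of its two ring neighbours carries a methoxy group, and the other bears a hydrogen atom. The partner, `C[C:1]1(C(F)(F)F)[O:6][O:3]1`, is a three-membered ring of C1, O3 and O6, and C1 bears a methyl group and a trifluoromethyl group beside its two ring oxygen atoms. The step drawn here, read from left to right, is an oxidation of a pyridine at nitrogen to its N-oxide by a dioxirane. The two oxygen atoms are alike as drawn, each bonded to C1 and to the other; the label O6 marks the one that moves to N8. One bond forms and two break. The new bond is N8-O6, and O6 leaves the three-membered ring as O6-O3 and O6-C1 both break. O3, which held bonds to O6 and C1 in the reactant, ends on C1 alone, and O3-C1 rises to a double bond. What is new in `COc1cccc[n+:8]1[O-:6]` is the oxygen on the ring nitrogen: N8 bears a formal positive charge, and O6, bonded to N8 alone, a formal negative charge. The other product, `C[C:1](C(F)(F)F)=[O:3]`, is a ketone, with C1 as its carbonyl carbon between the methyl and trifluoromethyl groups. Geometries from B3LYP-D3(BJ)/def2-SVP; on them electronic energies in the gas phase, barriers from the separated molecules. From B3LYP-D3(BJ)/def2-SVP to ωB97M-V/def2-TZVP this step's barrier goes from 4.3 kcal/mol to 17.4 kcal/mol: by +13.1 kcal/mol. Computed alike, 33 steps of its class show a median move of +11.1 kcal/mol; eight of ten are found in the span from +10.6 kcal/mol to +11.9 kcal/mol: this step lies over the upper end of that span. Take what B3LYP-D3(BJ)/def2-SVP gives for the barrier of a next step computed alike, add the class's median, and the result estimates the ωB97M-V/def2-TZVP barrier within an allowance of 0.8 kcal/mol: of the steps counted, eight of ten or more bear that out. Left as it stands, this step's 4.3 kcal/mol at B3LYP-D3(BJ)/def2-SVP lies 13.1 kcal/mol from its barrier at ωB97M-V/def2-TZVP; the median puts the sum at 15.4 kcal/mol, a distance of 2.0 kcal/mol: outside the allowance. This step is one of the 33 steps counted.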